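Formyl member: `COC(=O)[N-:8][N+:6](C)=[CH2:2].C[C:9](C=O)=[CH2:3]>>COC(=O)[N:8]1[N:6](C)[CH2:2][C@:9](C)(C=O)[CH2:3]1`

Acetyl member: `COC(=O)[N-:8][N+:6](C)=[CH2:2].CC(=O)[C:9](C)=[CH2:3]>>COC(=O)[N:8]1[N:6](C)[CH2:2][C@:9](C)(C(C)=O)[CH2:3]1`

The two reactions shown share their class: either one, taken from left to right as drawn, is a 1,3-dipolar cycloaddition of an azomethine imine to an alkene.

Same in both members: the molecule with the two nitrogens on the left-hand side. There N6 carries a methyl group, a formal positive charge and a double bond to the methylene carbon C2, and N8, bonded to N6, carries a formal negative charge and a methoxycarbonyl group. The other molecule on the left is an alkene, with its double bond between C9 and the methylene carbon C3 and a methyl group on C9. The right-hand side of each member is one molecule with a five-membered ring of two nitrogens and three carbons. New on the right, for both members: the bonds C2-C9 and N8-C3. C2-N6 drops to a single bond, C9-C3 drops to a single bond, and the formal charges on N6 and N8 are gone. The one changed group is the carbonyl group on C9: a formyl group in the formyl member, an acetyl group in the acetyl member. It sits on C9, an atom whose bonds change, on both sides: on an alkene carbon at the left, on a ring carbon between C2 and C3 at the right. The part that differs, hydrogen in the formyl member and methyl in the acetyl member, stands on the carbonyl carbon, one atom further off.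

Right-hand side less left-hand side, taken between the separate, relaxed molecules of the two sides: that is either member's reaction energy; only the medium changes; the reaction energies stay electronic and at B3LYP-D3(BJ)/def2-SVP; structures are not part of the comparison: reactants and products are the gas-phase ones in both media; which member has the lower, that is the more negative, reaction energy is said only for differences above 1.0 kcal/mol.

The formyl member has a reaction energy of -44.1 kcal/mol in the gas phase, the acetyl member one of -47.1 kcal/mol; the acetyl member's reaction energy is the lower of the two, by 3.0 kcal/mol.

For the reaction energy in a conductor-like polarizable continuum model of toluene the calculation returns -41.7 kcal/mol for the formyl member and -44.4 kcal/mol for the acetyl member: a difference of 2.7 kcal/mol, and the acetyl member lies lower.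

The difference, the acetyl member's reaction energy less the formyl member's, is itself a reaction energy: that of a formal exchange, the acetyl member's reaction run forwards and the formyl member's run backwards.

The formyl member's reaction energy shifts by +2.4 kcal/mol between the gas phase and the conductor-like model of toluene; the acetyl member's shifts by +2.7 kcal/mol; the difference was -3.0 kcal/mol and becomes -2.7 kcal/mol: a change of 0.3 kcal/mol.

The count for this class covers 288 pairs built from 303 reactions: 0.4 kcal/mol is the median size of a difference's change, 2.9 kcal/mol that of a reaction energy's shift; in eight pairs out of ten the change is 0.8 kcal/mol or less; for the 200 pairs that can be ranked in the gas phase, the ranking in the conductor-like model of toluene is the same in 184, reversed in none and too close to call in 16; this pair was itself counted for the class.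

For a pair of the class that was not counted, take the difference as it stands in the gas phase and use that value in the conductor-like model of toluene: eight pairs out of ten stay within 0.8 kcal/mol; in 184 of the 200 ranked pairs the lower member stays the same; one reaction energy alone shifts by 2.9 kcal/mol in the median, at least double the 0.4 kcal/mol of a difference; what is measured is the change of medium, not the error of the continuum model.

Held against that rule, this pair's difference changes by 0.3 kcal/mol, within the rule's 0.8 kcal/mol; the acetyl member stays the lower member, in the gas phase and in the conductor-like model of toluene.

How often such an estimate holds was counted on some computed cases of the class; for further cases it may hold less often.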